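`CC(C)/[CH:5]=[S+:1]/[O-:7].O=C[CH:2]=[CH2:6]>>CC(C)[C@H:5]1[S:1][O:7][C@H:2](C=O)[CH2:6]1`

`CC(C)/[CH:5]=[S+:1]/[O-:7].c1csc([CH:2]=[CH2:6])n1>>CC(C)[C@H:5]1[S:1][O:7][C@H:2](c2nccs2)[CH2:6]1`

Read from left to right, both reactions drawn here are of one class: each is a 1,3-dipolar cycloaddition of a sulfine (a thiocarbonyl oxide) to an alkene.

Common to the formyl member and the thiazol-2-yl member is the sulfine `CC(C)/[CH:5]=[S+:1]/[O-:7]`: C5 carries an isopropyl group and a hydrogen and is doubly bonded to S1, which bears a formal positive charge and is joined to O7, which bears a formal negative charge. The alkene of each member has a terminal methylene carbon, C6, doubly bonded to C2, and C2 carries a hydrogen and the one group that differs. The same two bonds form in both members: C5-C6 joins the carbon end of the sulfine to the methylene end of the alkene, and O7-C2 joins the oxygen end to the substituted alkene carbon. No bond is drawn as breaking; C5-S1 drops to a single bond, and C6-C2 drops to a single bond. The alkene of the formyl member is acrolein, with an aldehyde group on C2. In the thiazol-2-yl member, C2 bears a five-membered ring of three carbons, one nitrogen and one sulfur, attached through the ring carbon between nitrogen and sulfur. The varied group therefore stands directly on a reacting atom, the carbon that takes the new bond to O7. Each product is a saturated five-membered ring, running C5, S1, O7, C2, C6, with the isopropyl group on C5 and the member's own group on C2.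

The zero of both barriers is the separated molecules; at 1.0 kcal/mol or less a gap counts as too close to call; both media use one set of geometries, optimised in the gas phase; the kind of energy and the level stay the same throughout: electronic energy, at B3LYP-D3(BJ)/def2-SVP.

The formyl member comes to a barrier of 4.6 kcal/mol in the gas phase, the thiazol-2-yl member to one of 3.2 kcal/mol: the two lie 1.4 kcal/mol apart, and the thiazol-2-yl member has the lower barrier.

For the formyl member the barrier in a conductor-like polarizable continuum model of toluene is 6.0 kcal/mol, for the thiazol-2-yl member it is 4.5 kcal/mol; the thiazol-2-yl member's is the lower by 1.5 kcal/mol.

The formyl member's barrier moves by +1.4 kcal/mol from the gas phase to the conductor-like model of toluene, the thiazol-2-yl member's by +1.3 kcal/mol; the thiazol-2-yl member's barrier less the formyl member's makes a gap of -1.4 kcal/mol before the change and of -1.5 kcal/mol after, a move of 0.1 kcal/mol.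

Across 436 counted pairs of 356 reactions in this class, the median size of a barrier's move is 1.2 kcal/mol, that of a gap's move 0.3 kcal/mol; 0.6 kcal/mol or less is the move of eight gaps in ten; the order that is called in the gas phase, in 297 pairs, stands in the conductor-like model of toluene in 272, is turned round in none and is too close to call in 25; the count takes in this pair too.

As for a further pair of this class, take the gap in the gas phase as the estimate of the gap in the conductor-like model of toluene, usually to within 0.6 kcal/mol; against a gap's 0.3 kcal/mol, a barrier's own median move is 1.2 kcal/mol: twice as much or more; these numbers are on the change of medium alone, not on how true the continuum model is.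

The gap of this pair moves by 0.1 kcal/mol, which lies within the 0.6 kcal/mol that covers eight cases of ten; the pair's order holds: the thiazol-2-yl member has the lower barrier in the gas phase and in the conductor-like model of toluene.

How often such an estimate holds was counted on some computed cases of the class; for further cases it may hold less often.

Each member's transition state is the exo one; the endo paths are not compared here. A basis as small as def2-SVP describes oxidised sulfur poorly. Outside that comparison, on the same geometries, the more reliable ωB97M-V/def2-TZVP gives gas-phase barriers of 16.9 kcal/mol for the formyl member and 15.2 kcal/mol for the thiazol-2-yl member.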